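Notes on one cycloaddition step. The forecaster could see the two structures, the bonds that change, the level and the medium. It could see no number from the calculation.

The reaction as drawn: `c1ccc([N+:7](=[CH2:1])[O-:3])cc1.C/[CH:6]=[CH:2]\CC#N>>C[C@@H:6]1[CH2:1][N:7](c2ccccc2)[O:3][C@@H:2]1CC#N`. As drawn, from left to right, this step is a 1,3-dipolar cycloaddition of a nitrone to an alkene. Partner A is `[CH2:1]=[N+:7]([O-:3])c1ccccc1`, which bears C1, O3 and N7, and partner B is `C/[CH:6]=[CH:2]\CC#N`, which bears C2 and C6.

Reading the drawing: C1 is the methylene end of partner A and O3 is its oxygen end, with N7 between them carrying the phenyl ring. On partner B, C6 carries the methyl group and C2 carries the cyanomethyl arm. Two bonds form, C1-C6 and O3-C2, and a five-membered ring closes. C1-N7 and C6-C2 each drop to a single bond.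

The forecaster reasoned that neither partner was strongly activated. It reasoned that the cyano group stood one carbon from the alkene and would withdraw density only slightly. An internal cis alkene should be more encumbered than a terminal one, and that should push the barrier up. The forecaster expected both new bonds to be still long at the transition state. Carbon-oxygen bond formation from the nitrone oxygen should trail slightly, and the forecaster expected the carbon-carbon bond to be the shorter one. The forecaster concluded that the transition state would be early.

Now the calculation. The path runs in one stage. The computed transition state is endo, and its reacting atoms form a ring of five atoms. The saddle point has a single imaginary frequency of 376i cm-1. Of the stretching of the two forming bonds in the imaginary mode, C1-C6 makes up 67%.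

On to the geometry of the new bonds. The optimised structure has a C1-C6 distance of 2.17 Å at the transition state. The forecast of 2.20 Å for C1-C6 turned out 0.03 Å too long, which counts as a hit. The oxygen end of the ring has an O3-C2 distance of 2.22 Å. The forecast of 2.30 Å for O3-C2 turned out 0.08 Å too long, which counts as a hit. For scale, the closed ring has a C1-C6 distance of 1.54 Å at the product end of the path and an O3-C2 distance of 1.44 Å.

Next, how far the bonding has come. Here by bond order is meant the Wiberg bond order in the IAO basis, by charge the IAO charge, at B3LYP-D3(BJ)/def2-SVP. The saddle point carries C1-C6 with a bond order of 0.38 at the transition state and O3-C2 with a bond order of 0.29. Around them stand C1-N7 with a bond order of 1.34, C6-C2 with a bond order of 1.52 and N7-O3 with a bond order of 1.21. C1-C6 stands at 39% of its change in bond order, and O3-C2 stands at 31% of its change in bond order. The structure has a synchronicity of 0.88 at the transition state. The two forming bonds have made 35% of their change in bond order on average at the transition state. The blind forecast that the transition state would be early holds: this is an early transition state.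

For the charges on partner A, the path shows a charge of -0.51 e on O3 at the reactant end of the path and a charge of -0.46 e on O3 at the transition state. The carbon end has a charge of -0.26 e on C1 at the reactant end of the path and a charge of -0.18 e on C1 at the transition state.

Energies last. Throughout, unless something else is named, an energy here is an electronic energy at M06-2X/def2-TZVP on geometries from B3LYP-D3(BJ)/def2-SVP in the gas phase and a barrier is counted from the separated molecules. The two ends of the step are separated by a reaction energy of -39.3 kcal/mol at M06-2X/def2-TZVP//B3LYP-D3(BJ)/def2-SVP in the gas phase, in electronic energy, between the separate, relaxed molecules of the two sides. On the frontier orbitals, the gap from the HOMO of partner A to the LUMO of partner B at B3LYP-D3(BJ)/def2-SVP, 5.9 eV, and the gap from the HOMO of partner B to the LUMO of partner A at B3LYP-D3(BJ)/def2-SVP, 5.8 eV, are about the same. In the split into distortion and interaction, the 11.0 kcal/mol of electronic energy to distort partner A, the 8.0 kcal/mol of electronic energy to distort partner B and the electronic interaction energy of -16.0 kcal/mol between them add up to the barrier of 3.0 kcal/mol in electronic energy above the separated molecules at B3LYP-D3(BJ)/def2-SVP in the gas phase. The step costs a 10.1 kcal/mol barrier at M06-2X/def2-TZVP//B3LYP-D3(BJ)/def2-SVP in the gas phase, in electronic energy, above the separated molecules. The blind forecast of 18.0 kcal/mol for the barrier in electronic energy above the separated molecules at M06-2X/def2-TZVP//B3LYP-D3(BJ)/def2-SVP in the gas phase turned out 7.9 kcal/mol too high.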